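Start with what sits where in `C[N-:8][N+:4]#[C:9]C(F)(F)F.FC(F)(F)[N:5]=[CH2:1]>>C[N:8]1[N:4]=[C:9](C(F)(F)F)[N:5](C(F)(F)F)[CH2:1]1`. On the left-hand molecule, a methyl group hangs on N8, which carries the formal negative charge. N8 is joined to N4, which carries the formal positive charge, and N4 is joined by a triple bond to C9, which bears a trifluoromethyl group. So that molecule offers a chain of three atoms, N8, N4 and C9, with a group on each end and none on the middle atom. On the other molecule, N5 bears a second trifluoromethyl group and is double-bonded to C1, a bare methylene end with two hydrogens on it.

The step drawn here, read from left to right, is a 1,3-dipolar cycloaddition of a nitrile imine to an imine.

Reading across the arrow, two bonds form. C9-N5 joins the carbon with one trifluoromethyl group to the nitrogen with the other, and N8-C1 joins the methylated nitrogen to the methylene end. These new bonds close a ring of five atoms: N8, N4, C9, N5 and C1. N5-C1 drops to a single bond. C9-N4 is drawn triple on the left and double on the right. In the ring as drawn, the two trifluoromethyl groups stand on neighbouring atoms, C9 and N5, the methyl group stays on N8, and C1 lies between N8 and N5. The formal charges of the left-hand molecule are gone from the drawing on the right.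

The drawing ends there, and the numbers take over. The level is B3LYP-D3(BJ)/def2-SVP in the gas phase and the energies are given in electronic energy, unless something else is named; a barrier is counted from the complex of the two partners. By bond order is meant the Wiberg bond order in the IAO basis, by charge the IAO charge.

Put a ruler between C9 and N5, and between N8 and C1. 25% into the stretch of the path in which the bonds change, the electronic energy at B3LYP-D3(BJ)/def2-SVP in the gas phase stands at 4.9 kcal/mol above the complex of the two partners; C9-N5 is 2.37 Å long (bond order 0.13), N8-C1 is 2.42 Å long (0.16).

Where does the transition state lie on this stretch? The transition state lies at 34% of the stretch of the path in which the bonds change.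

How high is the climb to it? The calculation gives a barrier in electronic energy above the complex of the two partners at B3LYP-D3(BJ)/def2-SVP in the gas phase that comes to 5.3 kcal/mol. Beside it stands a barrier in electronic energy above the complex of the two partners at ωB97M-V/def2-TZVP//B3LYP-D3(BJ)/def2-SVP in the gas phase that comes to 7.7 kcal/mol.

How far have the bonds come at that top? Judged by how far the bond changes have come at the transition state, 21% on average (under 40% early, over 60% late), the transition state is early; the per cent of the stretch says where it lies on the way, which is another measure. Along the path the bonds change in one stage.

Put the ruler back on C9 and N5, and on N8 and C1, past the top. 97% into the stretch of the path in which the bonds change, the electronic energy at B3LYP-D3(BJ)/def2-SVP in the gas phase stands at 45.4 kcal/mol below the complex of the two partners; C9-N5 is 1.48 Å long (bond order 0.97), N8-C1 is 1.49 Å long (0.95). The point at 97% of that stretch is not the path's end: its energy stands 11.5 kcal/mol above the minimum at the product end of the path. The step has a reaction energy of -56.9 kcal/mol in electronic energy between the minima at the two ends of the path at B3LYP-D3(BJ)/def2-SVP in the gas phase.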